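`COC(=O)[N:6]=[N+:1]=[N-:4].COCC[C:7]#[CH:3]`

Study notes, azide plus alkyne. Two bonds have to be made, N6-C3 and N4-C7, and none has to be broken. The reaction as drawn: `COC(=O)[N:6]=[N+:1]=[N-:4].COCC[C:7]#[CH:3]>>COCC[c:7]1[n:4][n:1][n:6](C(=O)OC)[cH:3]1`. The step drawn here, read from left to right, is a 1,3-dipolar cycloaddition of an azide to an alkyne.

Who is who, read off the labels. The azide is a chain of three nitrogens: N6 is the one bonded to the carbonyl carbon of the methoxycarbonyl group, N1 is the middle one with the formal plus charge, and N4 is the terminal one with the formal minus charge. The alkyne brings two reacting carbons: C3 is the terminal one and keeps its hydrogen, while C7 is the inner one and carries the methoxyethyl chain. So each end of the azide chain meets one alkyne carbon: N6 goes to C3, N4 goes to C7.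

The drawn product holds a five-membered ring with three nitrogens in a row and two carbons. In that ring the methoxycarbonyl group stays on N6 and the chain stays on C7, and C3 is bonded to both N6 and C7.

Three more bonds to keep in mind. C3-C7 is a triple bond in the alkyne and a ring bond in the product. N1-N4 and N1-N6 are drawn double in the azide and are ring bonds in the product too.

Conventions for the numbers below. The level is B3LYP-D3(BJ)/def2-SVP in the gas phase, the energies are given in electronic energy and a barrier is counted from the complex of the two partners, unless something else is named. By bond order is meant the Wiberg bond order in the IAO basis.

Look at N6 with C3 and at N4 with C7. 1% into the stretch of the path in which the bonds change, the electronic energy at B3LYP-D3(BJ)/def2-SVP in the gas phase stands at 18.5 kcal/mol above the complex of the two partners; N6-C3 is 2.44 Å long (bond order 0.07), N4-C7 is 2.62 Å long (0.06).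

Where does the transition state lie? The transition state comes at 33% of the stretch of the path in which the bonds change.

How high is the climb to it? The calculation gives a 24.3 kcal/mol barrier at B3LYP-D3(BJ)/def2-SVP in the gas phase, in electronic energy, above the complex of the two partners. Beside that number stands a 27.3 kcal/mol barrier at ωB97M-V/def2-TZVP//B3LYP-D3(BJ)/def2-SVP in the gas phase, in electronic energy, above the complex of the two partners.

How far have the two forming bonds come at the transition state? The two forming bonds have made 23% of their change in bond order at the transition state, on average: by that measure (under 40% early, over 60% late) it is early; where it lies on the way, in per cent of the stretch, is another measure.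

Along the path the bonds change in one stage.

Then the same atom pairs again, N6 with C3 and N4 with C7, on the far side of the saddle point. 73% into the stretch of the path in which the bonds change, the electronic energy at B3LYP-D3(BJ)/def2-SVP in the gas phase stands at 1.5 kcal/mol below the complex of the two partners; N6-C3 is 1.79 Å long (bond order 0.81), N4-C7 is 1.65 Å long (0.91). The point at 73% of that stretch is not the path's end: its energy stands 57.4 kcal/mol above the minimum at the product end of the path. The computed step has a -58.9 kcal/mol reaction energy at B3LYP-D3(BJ)/def2-SVP in the gas phase, in electronic energy, between the minima at the two ends of the path.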